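`[RhH:5]<-1(<-[C-:1]#[O+])(<-[C-]#[O+])(<-[CH:3](=[CH2:2]1)CN(C1CCCC1)[C@@H]1c2ccccc2C(=O)CC1)<-[P](C(C)C)(C(C)C)C(C)C`

Next to Rh5 sit H5 and the side-on alkene C3-C2, and further ligands fill the remaining sites: `[RhH:5]<-1(<-[C-:1]#[O+])(<-[C-]#[O+])(<-[CH:3](=[CH2:2]1)CN(C1CCCC1)[C@@H]1c2ccccc2C(=O)CC1)<-[P](C(C)C)(C(C)C)C(C)C>>[Rh:5](<-[C-:1]#[O+])(<-[P](C(C)C)(C(C)C)C(C)C)(<-[C-]#[O+])[C@H:3]([CH3:2])CN([C@H]1CCC(=O)c2ccccc21)C1CCCC1`. The ligands of Rh5 at the start include triisopropylphosphine and two carbon monoxide ligands. A neural network potential named OrbMol v2 provided structures and energies. Arrows in the drawing mark ligand atoms that lend electrons to the metal, and arrows from neighbouring carbons stand together for one side-on hold. The alkene carbon C3 bears a methylene group leading to a tertiary amine, and the nitrogen of that amine holds a cyclopentyl ring and a tetralone ring system, joined through the benzylic carbon opposite the ketone.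

Which alkene carbon receives the hydrogen, and which one stays on the metal? As drawn, C2-H5 forms, and Rh5-H5 and Rh5-C2 break. The drawing shows an insertion of an alkene into a rhodium-hydrogen bond that gives the branched alkyl. In the end form C3 is joined to Rh5 by a single bond and has become a stereocentre, C2 is a methyl group, and the phosphine and both carbonyl groups remain on the metal.

Does the alkene begin in line for the transfer? At the start the alkene lies across the line from Rh5 to H5, so its turn is part of the climb.

How far has the hydrogen travelled at the top? Rh5-H5 moves from 1.56 Å at the outset to 1.61 Å at the top. At the top C2-H5 is 1.59 Å, at the finish 1.09 Å. Does the metal still hold both alkene carbons there? Rh5-C2 reads 2.23 Å at the top, and Rh5-C3 stands at 2.13 Å at the top. What shape does the ring of atoms around the moving hydrogen take? At the top the angle C3-Rh5-H5 comes to 76°, and the angle Rh5-H5-C2 measures 88° at the top. What becomes of the alkene bond along the path? At the outset C3-C2 is 1.39 Å, at the top 1.43 Å, at the finish 1.53 Å. Does the carbonyl group on C1 take part in the change? At the top Rh5-C1 reads 1.96 Å; it is 1.92 Å at the outset and 1.89 Å at the finish.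

How tall is the climb, and where does the path end? OrbMol v2 aims to copy ωB97M-V/def2-TZVPD, and a small network trained at that level on like steps corrected the electronic energies. The electronic energies contain no zero-point energy, and a hydrogen moves in this step. The zero is the starting form, with gas-phase electronic energy. The path carries a barrier of 16.4 kcal/mol and 21.6 kcal/mol for the reverse step. One initial conformer lies behind the barrier. Counted from the start, the final form is 5.2 kcal/mol lower. Only this one step of the cycle was computed. Forms with the ligands rearranged were not computed.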